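Look at what stays the same in both reactions. Take the 4-chlorophenyl member, `C[N:5]=[N+:7]=[N-:9].Clc1ccc([C:3]#[CH:6])cc1>>C[n:5]1[n:7][n:9][c:3](-c2ccc(Cl)cc2)[cH:6]1`, and the oxazol-2-yl member, `C[N:5]=[N+:7]=[N-:9].c1coc([C:3]#[CH:6])n1>>C[n:5]1[n:7][n:9][c:3](-c2ncco2)[cH:6]1`. In each, the azide `C[N:5]=[N+:7]=[N-:9]` meets a terminal alkyne; two bonds form, N5-C6 and N9-C3, and a five-membered ring closes. Count its atoms in the product: N5, N7, N9, C3 and C6. The methyl group stays on N5, and C6 keeps its hydrogen.

What has been changed? One group, the one on C3. The 4-chlorophenyl group brings a six-membered carbon ring with chlorine at the far end, and the oxazol-2-yl group brings a five-membered ring holding oxygen and nitrogen, attached through the carbon between them. Where does the group sit? Directly on an atom that gains a bond: N9-C3 forms at that very carbon. N5-C6 forms at C6, the neighbour of C3.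

You now have questions to put to the calculation. Does the barrier move when the group is swapped? Does the bond at the carbon carrying the group look different at the transition state? Does the neighbouring bond at C6 respond as well? And where does each reaction end?

Energies come next, and unless something else is named, barriers are counted from the separated molecules and given in electronic energy, in the gas phase, at ωB97M-V/def2-TZVP//B3LYP-D3(BJ)/def2-SVP. How high are the barriers, then? In the calculation, from the oxazol-2-yl member to the 4-chlorophenyl member the barrier in electronic energy above the separated molecules at ωB97M-V/def2-TZVP//B3LYP-D3(BJ)/def2-SVP in the gas phase goes up by 1.7 kcal/mol, from 18.5 kcal/mol to 20.2 kcal/mol.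

Now go to the transition state of each member, and keep your eye on the carbon that carries the group. Take N9-C3 and read it against N5-C6, the other new bond. How do the two lengths stand in the 4-chlorophenyl member? N5-C6 at the transition state of the 4-chlorophenyl member, 2.14 Å, is shorter than N9-C3, 2.27 Å. And in the oxazol-2-yl member? N5-C6 at the transition state of the oxazol-2-yl member, 2.12 Å, is shorter than N9-C3, 2.30 Å.

To follow progress you need bond orders, and by bond order is meant the Wiberg bond order in the IAO basis, at B3LYP-D3(BJ)/def2-SVP. Is one new bond further along in the 4-chlorophenyl member? N5-C6 and N9-C3 are about equally far along at the transition state of the 4-chlorophenyl member. And in the oxazol-2-yl member? N5-C6 and N9-C3 are about equally far along at the transition state of the oxazol-2-yl member. Put the two members side by side and the two members are about the same in the N5-C6 distance, the N9-C3 distance, the share of its change in bond order that N5-C6 has made and the share of its change in bond order that N9-C3 has made, all at the transition state. Where do these saddle points sit on the path? The transition state is early in both members.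

Now go past the saddle point to the closed ring. How do the products stand against the starting molecules? The reaction energy in electronic energy between the separate, relaxed molecules of the two sides at ωB97M-V/def2-TZVP//B3LYP-D3(BJ)/def2-SVP in the gas phase for the oxazol-2-yl member, -79.3 kcal/mol, is lower than that for the 4-chlorophenyl member, -76.2 kcal/mol.

One more look at the barrier, at the level of the geometries: what do you find there? The barrier in electronic energy above the separated molecules at B3LYP-D3(BJ)/def2-SVP in the gas phase for the oxazol-2-yl member, 13.6 kcal/mol, is lower than that for the 4-chlorophenyl member, 14.8 kcal/mol.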